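`Br[c:1]1o[cH:4][cH:9][cH:7]1.C[N:2]=[O:6]>>C[N:2]1[C@:1]2(Br)O[C@@H:4]([CH:9]=[CH:7]2)[O:6]1` As drawn, a furan ring that carries bromine beside the ring oxygen meets a nitroso compound whose nitrogen bears a methyl group. Two bonds form, C1-N2 and C4-O6, and the product is a bicycle bridged by the former furan oxygen. Partner A is `Br[c:1]1[cH:7][cH:9][cH:4]o1`, which bears C1, C4, C7 and C9, and partner B is `C[N:2]=[O:6]`, which bears N2 and O6. The reacting atoms close a ring of six atoms at the exo transition state, and where the path begins, the two partners lie side by side in one complex.

Atom by atom, the IAO charge, at B3LYP-D3(BJ)/def2-SVP, in e at the reactant end of the path, then at the transition state, then at the product end: C1 0.07, 0.18, 0.23; C7 -0.20, -0.16, -0.14; C9 -0.18, -0.12, -0.16; C4 0.02, 0.08, 0.25; N2 0.08, 0.02, -0.10; O6 -0.24, -0.38, -0.33. O6 is the terminal oxygen of the nitroso group, bonded as drawn to N2 alone; the largest shift toward negative charge among the labelled atoms on the way to the transition state is O6's: 0.14 e. C1 is the furan carbon that bears bromine and sits next to the ring oxygen; the largest shift toward positive charge among the labelled atoms on the way to the transition state is C1's: 0.11 e.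

Again reactant end, transition state, product end of the path: the Wiberg orders (IAO basis, at B3LYP-D3(BJ)/def2-SVP) of the bonds that change: C1-N2 0.01, 0.67, 0.95; C4-O6 0.01, 0.36, 0.92; C7-C9 1.25, 1.65, 1.90; C1-C7 1.59, 1.13, 0.98; C9-C4 1.63, 1.22, 0.97; N2-O6 1.90, 1.32, 0.93. C1-N2 joins the brominated carbon to the nitroso nitrogen, and C4-O6 joins the unsubstituted carbon on the other side of the ring oxygen to the nitroso oxygen; at the transition state C1-N2, which forms, has gone through 71% of its change in bond order, the most among the bonds that form or break, and C4-O6, which forms, through 38%, the least. The furan ring and the nitroso group each change shape on the way to the ring of six atoms: to reach its shape at the transition state partner A needs 30.3 kcal/mol of electronic energy and partner B 6.8 kcal/mol at B3LYP-D3(BJ)/def2-SVP in the gas phase: the larger part of the distortion is partner A's. Across C1-N2 and C4-O6 the calculation finds an electronic interaction energy of -20.1 kcal/mol between the two distorted partners at the transition state at B3LYP-D3(BJ)/def2-SVP in the gas phase. Added up over the changing bonds that end at one atom, the Wiberg orders at the reactant end of the path, at the transition state and at the product end come to: O6 (C4-O6 and N2-O6): 1.91, 1.68, 1.85, lowest at the transition state; C1 (C1-N2 and C1-C7): 1.60, 1.80, 1.93, at the transition state neither lowest nor highest by as much as 0.10. For the approach of the bromofuran and the nitroso compound the computed result is a barrier in electronic energy above the separated molecules at ωB97M-V/def2-TZVP//B3LYP-D3(BJ)/def2-SVP in the gas phase that comes to 23.4 kcal/mol.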